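Let us put the two partners on the board and read them as drawn. The azo compound `C/[N:9]=[N:5]/C` has a nitrogen-nitrogen double bond, N5-N9, and each of the two nitrogens bears one methyl group. The other partner, `N=[C:7]=[O:8]`, is a cumulene: C7 sits in the middle, doubly bonded to O8 on one side and to an unlabelled nitrogen that carries a hydrogen on the other. The product is `[H]/N=[c:7]1/[o:8][n:5](C)[n:9]1C`. In it C7 is joined to N9 and O8 is joined to N5, so a ring closes from these four atoms, and the imine nitrogen stays outside that ring. Two new bonds are needed, N9-C7 forms and N5-O8 forms. As drawn, C7-O8 drops to a single bond, and N5-N9 drops to a single bond as well.

What would one say from the drawings alone? The forecaster reasoned that C7 is the electrophilic site of the cumulene, lying between two electronegative neighbours. It reasoned that a lone pair on N9 should attack there, so that the bond to carbon would develop ahead of the other. The nitrogen-oxygen bond was thought to be weak and unusual, and the forecaster expected it to close only once the other contact was developed. From this the forecaster pictured a geometry changing in two recognisable stages, attack and then ring closure, which it expected to pass over one saddle. The forecaster judged the four-membered product to be poor in energy, so the saddle should come late. The forecaster argued that the azo nitrogen is a weak nucleophile, and it expected a demanding climb for that reason.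

Now we walk the path. Two conventions before any number: the level is B3LYP-D3(BJ)/def2-SVP in the gas phase and the energies are given in electronic energy, unless something else is named; a barrier is counted from the complex of the two partners. Also, by bond order is meant the Wiberg bond order in the IAO basis.

We begin at the reactant end and look at how the two contacts stand there: 3% into the stretch of the path in which the bonds change, the electronic energy at B3LYP-D3(BJ)/def2-SVP in the gas phase stands at 18.1 kcal/mol above the complex of the two partners; N9-C7 is 2.21 Å long (bond order 0.12), N5-O8 is 2.70 Å long (0.01).

Next we go to the top of the profile and look at the same two distances and their bond orders. There, 72% into that stretch the energy stands at 70.2 kcal/mol; N9-C7 is 1.48 Å long (bond order 0.88), N5-O8 is 2.03 Å long (0.40).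

On where that summit sits, the blind forecast that the transition state would be late holds: judged by how far the bond changes have come, the transition state is late. The forecast that N9-C7 would change before N5-O8 along the path holds: along the path N9-C7 changes before N5-O8. As for the shape of the path, the forecast that the path would run in two stages does not hold: the path has a single stage.

What remains is the height. For this step the calculation gives a barrier of 70.2 kcal/mol in electronic energy above the complex of the two partners at B3LYP-D3(BJ)/def2-SVP in the gas phase. A single-point energy on the same geometries yields a barrier of 74.1 kcal/mol in electronic energy above the complex of the two partners at ωB97M-V/def2-TZVP//B3LYP-D3(BJ)/def2-SVP in the gas phase. Regarding the height, the blind forecast of 38.0 kcal/mol for the barrier in electronic energy above the complex of the two partners at B3LYP-D3(BJ)/def2-SVP in the gas phase lies 32.2 kcal/mol under the calculated value.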